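The bonds to be made and broken are named by the labelled atoms of the reaction `c1coc([C@H:2]([F:5])[CH2:3][SiH3:7])c1>>[F:5][SiH3:7].c1coc([CH:2]=[CH2:3])c1`. As drawn, from left to right, this step is a four-centre beta-elimination of a 2-substituted ethylsilane. Si7-F5 is the new bond on the product side, Si7-C3 and C2-F5 break, and C3-C2 rises to a double bond. The reactant `[F:5][C@H:2]([CH2:3][SiH3:7])c1ccco1` is a furan with a two-carbon chain on a ring carbon next to the ring oxygen. C2 is the chain carbon joined to the ring; it also carries F5, one hydrogen and C3, and it is drawn as a stereocentre. C3 is a methylene carbon joined to Si7, which carries three hydrogens. F5 passes from C2 to Si7. The product side holds two separate molecules. One is fluorosilane `[F:5][SiH3:7]`, in which Si7 carries F5 and three hydrogens. The other is vinylfuran `[CH2:3]=[CH:2]c1ccco1`, in which C2 is a doubly bonded ring-side carbon with one hydrogen, no longer a stereocentre, and C3 is a terminal methylene. The geometries come from B3LYP-D3(BJ)/def2-SVP and stay the same at both levels; reaction energies are differences between the separate, relaxed molecules of the two sides; all energies are electronic energies in the gas phase. From B3LYP/def2-SVP to B3LYP-D3(BJ)/def2-SVP this step's reaction energy goes from -17.9 kcal/mol to -12.9 kcal/mol: the reaction energy shifts by +5.0 kcal/mol. In this class, with 158 steps counted, the shift has its median at +5.8 kcal/mol; +4.3 kcal/mol to +7.7 kcal/mol holds eight of ten; among those counted, this step lies inside that span. As to a further step of the class, the estimate of the reaction energy at B3LYP-D3(BJ)/def2-SVP is the value at B3LYP/def2-SVP plus 5.8 kcal/mol, allowing 1.9 kcal/mol, as far as that span reaches from the median; such a margin covers the move from one level to the other and says nothing of the error left at the second. For this step the rule yields -17.9 kcal/mol plus 5.8 kcal/mol, that is -12.1 kcal/mol; at B3LYP-D3(BJ)/def2-SVP the calculation gives -12.9 kcal/mol; 0.8 kcal/mol apart, inside the margin.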